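`c1ccc(O[C@H:5]([CH2:1][CH:8]=[CH2:2])[CH:4]=[CH2:7])cc1`

What does swapping the phenoxy group on C5 for a nitro group do to the barrier of this rearrangement?

The two starting materials are `[CH2:2]=[CH:8][CH2:1][C@H:5]([CH:4]=[CH2:7])Oc1ccccc1` and `[CH2:2]=[CH:8][CH2:1][C@H:5]([CH:4]=[CH2:7])[N+](=O)[O-]`. The position that varies is the group on C5. With labels, the phenoxy member is `c1ccc(O[C@H:5]([CH2:1][CH:8]=[CH2:2])[CH:4]=[CH2:7])cc1>>c1ccc(O/[CH:5]=[CH:4]/[CH2:7][CH2:2][CH:8]=[CH2:1])cc1` and the nitro member is `O=[N+]([O-])[C@H:5]([CH2:1][CH:8]=[CH2:2])[CH:4]=[CH2:7]>>O=[N+]([O-])/[CH:5]=[CH:4]/[CH2:7][CH2:2][CH:8]=[CH2:1]`. Reading along the chain gives C2, C8, C1, C5, C4, C7: a double bond at each end, and C1-C5 as the single bond in the middle. Six atoms take part. C2-C7 forms between the two ends and C1-C5 breaks. C8-C1 rises to a double bond, C5-C4 rises to a double bond, and C2-C8 and C4-C7 each drop to a single bond. The group itself stays outside the six, attached to C5 from start to end.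

Note the placing: the group sits right on a reacting atom. C5 loses its bond to C1. The other five reacting atoms carry only hydrogens.

Open questions for this pair. How high is the barrier with each group? At the saddle point, how long are the breaking bond C1-C5 and the forming bond C2-C7 with each group? What charge sits on C5, and on C1 at the other end of the breaking bond? And where does each step end, relative to its reactant?

Convention for all energies below: barriers are counted from the reactant at its lowest located minimum; unless something else is named they are given in electronic energy, in the gas phase, at ωB97M-V/def2-TZVP//B3LYP-D3(BJ)/def2-SVP. In the calculation, from the phenoxy member to the nitro member the barrier in electronic energy above the reactant at its lowest located minimum at ωB97M-V/def2-TZVP//B3LYP-D3(BJ)/def2-SVP in the gas phase goes down by 1.3 kcal/mol, from 39.0 kcal/mol to 37.7 kcal/mol.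

Now the saddle points themselves. A note for all charges below: by bond order is meant the Wiberg bond order in the IAO basis, by charge the IAO charge, at B3LYP-D3(BJ)/def2-SVP. On position along the path, the transition state is central in both members.

The group sits on C5, and C5 is one end of the breaking bond. The bond to look at next is C1-C5, then the forming bond C2-C7. In the optimised structures, C2-C7 at the transition state of the phenoxy member, 2.15 Å, is longer than C1-C5, 2.10 Å. Swap the group and C2-C7 at the transition state of the nitro member, 2.15 Å, is longer than C1-C5, 2.11 Å. Setting the two members side by side, the two members are about the same in the C2-C7 distance, the C1-C5 distance and the charge on C7, all at the transition state.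

Now the charges at the ends of the breaking bond. Take the atom that carries the group: the charge on C5 at the transition state of the nitro member, -0.09 e, is more negative than that at the transition state of the phenoxy member, 0.08 e. The atom it parts from is C1, and there the charge on C1 at the transition state of the phenoxy member, -0.28 e, is more negative than that at the transition state of the nitro member, -0.24 e.

Where does each step end? Both products are open chains, with the group on a carbon of the double bond C5-C4 and with C8-C1 as the double bond at the other end of the chain. Comparing the two sides of each reaction, the reaction energy in electronic energy between the separate, relaxed molecules of the two sides at ωB97M-V/def2-TZVP//B3LYP-D3(BJ)/def2-SVP in the gas phase for the phenoxy member, -1.2 kcal/mol, is lower than that for the nitro member, 0.8 kcal/mol.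

For later use, the calculation also has a second pair of barriers: the barrier in electronic energy above the reactant at its lowest located minimum at B3LYP-D3(BJ)/def2-SVP in the gas phase for the phenoxy member, 31.8 kcal/mol, is higher than that for the nitro member, 30.6 kcal/mol.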